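In `O=[C:5]1[CH:9]=[CH:7][C@H:6]1Cc1ccccc1>>O=[C:5]=[CH:9]/[CH:7]=[CH:6]\Cc1ccccc1` the bond that has to break is C5-C6, which opens the ring into a chain, and no new connection between atoms has to be made. The starting material is a ketone with its carbonyl carbon in a four-membered ring, and that ring also holds a carbon-carbon double bond. Going round the ring from the carbonyl, C5 carries the oxygen, C9 and C7 are the two alkene carbons, each with one hydrogen, and C6 is the saturated ring carbon. C6 is a stereocentre and bears one hydrogen and a benzyl group, a methylene joined to a phenyl ring. That benzyl group is the one substituent on the ring. In the open chain, C5-C9 rises to a double bond, with C5 now doubly bonded to both the oxygen and C9. C9-C7 drops to a single bond. C7-C6 rises to a double bond, drawn in the (Z) form, with the benzyl group on C6 as an alkene carbon. The numbers of 31 reactions of our own computing, each, as drawn, an electrocyclic ring opening of a cyclobutenone to a vinylketene, stand together on a card (a summary in numbers, counted over reactions of one class) of this reaction's class; these reactions all start from a cyclobutenone with one group or two groups at position 4 and a substituted alkyl group at position 3 or 4; of each the card counts the path that forms the new stereogenic double bond in the (Z) form. The setting: electronic energy, ωB97M-V/def2-TZVP//B3LYP-D3(BJ)/def2-SVP, the gas phase; a barrier is measured from the minimum at the reactant end of the path. The card's barriers have a median of 30.5 kcal/mol; eight of ten lie between 24.9 kcal/mol and 32.5 kcal/mol. Tried on its own members, each left out in turn, the median of the others misses the calculated barrier by 3.1 kcal/mol on the mean; 45% of these estimates lie within two kcal/mol. The other members' median gives this reaction 29.9 kcal/mol. Calculated, this reaction's barrier is 31.6 kcal/mol. Of the card's barriers eight in ten fill a range, and this one lies inside it. The estimate came out 1.7 kcal/mol too low, a miss smaller than the card's mean error of 3.1 kcal/mol. At the saddle point, eight of ten of the card's reactions show C5-C6 at 2.09 Å to 2.18 Å; estimate 2.12 Å, calculation 2.11 Å.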